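Two bonds carry this step in `COC[N+:5]([BH3-:6])=[CH2:4]>>COC[N:5]([BH2:6])[CH3:4]`: H6-C4 forms and B6-H6 breaks. Now read the two sides. On the left, N5 bears a formal plus charge and B6 a formal minus charge, and N5 is joined to C4 by a double bond. B6 holds H6 and two further hydrogens. On the right both formal charges are gone, and C4 holds the former H6. As drawn, B6 has four bonds on the left and three on the right, and the C4-N5 double bond drops to a single bond. The side chain on N5, with its ether oxygen, is drawn alike on both sides.

As drawn, from left to right, this step is a hydride shift from boron to carbon in the Lewis adduct of a borane and an imine. The step starts from the Lewis adduct of the borane and the imine, and the B-N bond stays; the saddle point and the path are computed here for that adduct alone, in the gas phase.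

Four questions stand open for anyone reading this step. How high is the saddle point? From what starting point is that height measured? How far does the number move when the method or the surroundings change? And where does the step end?

Any height needs a convention: energies are given in electronic energy at ωB97M-V/def2-TZVP//B3LYP-D3(BJ)/def2-SVP in the gas phase and a barrier is counted from the reactant at its lowest located minimum, unless something else is named. Moving H6 from B6 over to C4 takes a 28.3 kcal/mol barrier above the reactant at its lowest located minimum, in electronic energy at ωB97M-V/def2-TZVP//B3LYP-D3(BJ)/def2-SVP in the gas phase.

A barrier can be quoted from more than one place. The path has a starting point of its own, and the calculation has a 28.3 kcal/mol barrier above the minimum at the reactant end of the path, in electronic energy at ωB97M-V/def2-TZVP//B3LYP-D3(BJ)/def2-SVP in the gas phase for it.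

Next, keep the geometries and swap the method. The barrier in electronic energy above the reactant at its lowest located minimum in the gas phase, always with the saddle point and the minima on both sides as optimised at B3LYP-D3(BJ)/def2-SVP, comes to 30.1 kcal/mol at B3LYP-D3(BJ)/def2-SVP, 29.4 kcal/mol at B3LYP/6-31G(d), 28.8 kcal/mol at PBE0-D3(BJ)/def2-SVP, 27.8 kcal/mol at PBE0-D3(BJ)/def2-TZVP and 28.3 kcal/mol at ωB97M-V/def2-TZVP. Each of these can be held against the method that made the geometries. First, going from B3LYP-D3(BJ)/def2-SVP to B3LYP/6-31G(d)//B3LYP-D3(BJ)/def2-SVP, in electronic energy in the gas phase, moves the barrier, counted from the reactant at its lowest located minimum, by 0.7 kcal/mol: the two values count as about the same. Second, going from B3LYP-D3(BJ)/def2-SVP to PBE0-D3(BJ)/def2-SVP//B3LYP-D3(BJ)/def2-SVP, in electronic energy in the gas phase, lowers the barrier, counted from the reactant at its lowest located minimum, by 1.3 kcal/mol. Third, going from B3LYP-D3(BJ)/def2-SVP to PBE0-D3(BJ)/def2-TZVP//B3LYP-D3(BJ)/def2-SVP, in electronic energy in the gas phase, lowers the barrier, counted from the reactant at its lowest located minimum, by 2.3 kcal/mol.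

Solvent comes last, with two media in two models each. Here the barrier, counted from the reactant at its lowest located minimum, rises by 2.8 kcal/mol on the way from the gas phase into a conductor-like polarizable continuum model of acetonitrile, at B3LYP-D3(BJ)/def2-SVP, in electronic energy. The second model of that medium tells its own story: the barrier, counted from the reactant at its lowest located minimum, rises by 3.3 kcal/mol on the way from the gas phase into the SMD (solvation model based on density) continuum model of acetonitrile, at B3LYP-D3(BJ)/def2-SVP, in electronic energy. Then comes the other medium, where the barrier, counted from the reactant at its lowest located minimum, rises by 1.6 kcal/mol on the way from the gas phase into a conductor-like polarizable continuum model of toluene, at B3LYP-D3(BJ)/def2-SVP, in electronic energy. Its second model completes the set: the barrier, counted from the reactant at its lowest located minimum, rises by 1.7 kcal/mol on the way from the gas phase into the SMD (solvation model based on density) continuum model of toluene, at B3LYP-D3(BJ)/def2-SVP, in electronic energy.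

The path closes with a -31.5 kcal/mol reaction energy between the minima at the two ends of the path, in electronic energy at B3LYP-D3(BJ)/def2-SVP in the gas phase. The step ends with a -32.0 kcal/mol reaction energy between the minima at the two ends of the path, in electronic energy at ωB97M-V/def2-TZVP//B3LYP-D3(BJ)/def2-SVP in the gas phase.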